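How high is the barrier of this step, and what does that number count from?

Start with the drawing, before any number: `[CH:4]#[N+:8][CH2-:2].Fc1cccc([C:7]#[CH:3])c1>>Fc1cccc([C:7]2=[CH:3][CH2:2][N:8]=[CH:4]2)c1`. On the left, the nitrogen N8 stands between two carbons and carries the positive formal charge. C2 is a methylene end with the negative formal charge, and C4 bears one hydrogen. Neither end of this small molecule carries a substituent. In the alkyne, C3 is the terminal carbon with its one hydrogen, and C7 bears the fluorophenyl ring, whose fluorine stands meta to the alkyne. The drawn product has a five-membered ring. C4-C7 forms and C2-C3 forms. The step drawn here, read from left to right, is a 1,3-dipolar cycloaddition of a nitrile ylide to an alkyne.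

What might one guess from this alone? The forecaster reasoned that this dipole would be among the most reactive of its kind. It thought neither end of the dipole was shielded. The forecaster judged that the dipole's highest occupied orbital would be high in energy. The forecaster pictured a concerted, asynchronous approach with a small distortion cost. It concluded that the barrier should be low. The forecaster reasoned that two pi bonds would be traded for two new sigma bonds. It argued that a high-energy dipole would be consumed, and it expected a strongly negative reaction energy.

Now for the number, and here patience pays, since one saddle point can be quoted in several correct ways. First the convention: barriers are counted from the separated molecules; unless something else is named they are given in electronic energy, in the gas phase, at ωB97M-V/def2-TZVP//B3LYP-D3(BJ)/def2-SVP. The calculation places this saddle point at a barrier in electronic energy above the separated molecules at ωB97M-V/def2-TZVP//B3LYP-D3(BJ)/def2-SVP in the gas phase that comes to 8.8 kcal/mol. The blind forecast of 9.0 kcal/mol for the barrier in electronic energy above the separated molecules at ωB97M-V/def2-TZVP//B3LYP-D3(BJ)/def2-SVP in the gas phase lies 0.2 kcal/mol over the calculated value and counts as a hit.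

Now move the zero to the complex, the minimum in which the two partners already sit together. From that starting point the calculation has a barrier in electronic energy above the complex of the two partners at ωB97M-V/def2-TZVP//B3LYP-D3(BJ)/def2-SVP in the gas phase that comes to 12.2 kcal/mol. Counted from the complex of the two partners the barrier in electronic energy at B3LYP-D3(BJ)/def2-SVP in the gas phase is 5.1 kcal/mol higher than counted from the separated molecules. Keep basis-set superposition in mind: with a double-zeta basis, partners that sit close use each other's basis functions, so the complex and the saddle point both come out a few kcal/mol too low relative to the separated molecules.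

Next, keep the structures and change only the method. With the saddle point and the minima on both sides kept as optimised at B3LYP-D3(BJ)/def2-SVP, the barrier in electronic energy above the separated molecules in the gas phase comes to 6.6 kcal/mol at B3LYP-D3(BJ)/def2-SVP, 10.4 kcal/mol at B3LYP/6-31G(d), 9.3 kcal/mol at M06-2X/def2-TZVP, 6.2 kcal/mol at PBE0-D3(BJ)/def2-TZVP and 8.8 kcal/mol at ωB97M-V/def2-TZVP. Each method can then be set against the one that made the geometries. Taking them in turn, in electronic energy in the gas phase, the change from B3LYP-D3(BJ)/def2-SVP to B3LYP/6-31G(d)//B3LYP-D3(BJ)/def2-SVP raises the barrier, counted from the separated molecules, by 3.8 kcal/mol. Likewise, in electronic energy in the gas phase, the change from B3LYP-D3(BJ)/def2-SVP to M06-2X/def2-TZVP//B3LYP-D3(BJ)/def2-SVP raises the barrier, counted from the separated molecules, by 2.7 kcal/mol. And in electronic energy in the gas phase, the change from B3LYP-D3(BJ)/def2-SVP to PBE0-D3(BJ)/def2-TZVP//B3LYP-D3(BJ)/def2-SVP moves the barrier, counted from the separated molecules, by 0.4 kcal/mol, which counts as about the same.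

Last comes a continuum around the molecules, in four versions. First, going from the gas phase to a conductor-like polarizable continuum model of acetonitrile at B3LYP-D3(BJ)/def2-SVP, in electronic energy, raises the barrier, counted from the separated molecules, by 1.7 kcal/mol. Second, going from the gas phase to the SMD (solvation model based on density) continuum model of acetonitrile at B3LYP-D3(BJ)/def2-SVP, in electronic energy, raises the barrier, counted from the separated molecules, by 1.1 kcal/mol. Third, going from the gas phase to a conductor-like polarizable continuum model of toluene at B3LYP-D3(BJ)/def2-SVP, in electronic energy, moves the barrier, counted from the separated molecules, by 0.9 kcal/mol, which counts as about the same. Fourth, going from the gas phase to the SMD (solvation model based on density) continuum model of toluene at B3LYP-D3(BJ)/def2-SVP, in electronic energy, moves the barrier, counted from the separated molecules, by 0.6 kcal/mol, which counts as about the same.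

Where does the step lead? The path has a reaction energy in electronic energy between the minima at the two ends of the path at B3LYP-D3(BJ)/def2-SVP in the gas phase that comes to -87.1 kcal/mol. It also has a reaction energy in electronic energy between the minima at the two ends of the path at ωB97M-V/def2-TZVP//B3LYP-D3(BJ)/def2-SVP in the gas phase that comes to -91.8 kcal/mol. The two sides show a reaction energy in electronic energy between the separate, relaxed molecules of the two sides at ωB97M-V/def2-TZVP//B3LYP-D3(BJ)/def2-SVP in the gas phase that comes to -95.2 kcal/mol. The blind forecast of -62.0 kcal/mol for the reaction energy in electronic energy between the separate, relaxed molecules of the two sides at ωB97M-V/def2-TZVP//B3LYP-D3(BJ)/def2-SVP in the gas phase lies 33.2 kcal/mol over the calculated value.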